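`C/[CH:1]=[N+:7](/C)[O-:4].C1[CH:8]=[CH:9]1>>C[C@H:1]1[N:7](C)[O:4][C@H:9]2C[C@@H:8]12`

`COc1ccc(/[CH:1]=[N+:7](/C)[O-:4])cc1.C1[CH:8]=[CH:9]1>>COc1ccc([C@@H:1]2[N:7](C)[O:4][C@@H:9]3C[C@H:8]23)cc1`

One class holds both reactions shown: taken from left to right as drawn, either one is a 1,3-dipolar cycloaddition of a nitrone to an alkene.

The single change between the two structures lies on C1: the methyl member carries a methyl group there, and the 4-methoxyphenyl member carries a benzene ring with a methoxy group at the ring position opposite C1. The left-hand side of each reaction holds two molecules. One is the nitrone, in which C1 is double-bonded to N7, N7 bears a formal positive charge, and O4, bonded to N7, bears a formal negative charge. The other is the alkene, a three-membered ring in which C8 and C9 are joined by a double bond and share a methylene group. The right-hand side of each reaction holds one molecule with no formal charges: a five-membered ring of C1, N7, O4, C9 and C8, fused to the three-membered ring along C8-C9. In both reactions C1-C8 forms and O4-C9 forms, as the two new bonds of the right-hand side. C1-N7 drops to a single bond, and C8-C9 drops to a single bond. The varied group sits directly on C1 on both sides: at the end of the C1-N7 double bond on the left, and on a ring atom of the new C1-C8 bond on the right. The methoxy group of the 4-methoxyphenyl member lies further off, with the benzene ring between it and C1.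

Both reaction energies are defined alike: the difference between the separate, relaxed molecules of the two sides, with the left-hand side subtracted; lower means further towards the negative; at 1.0 kcal/mol or less apart, two reaction energies are too close to call; the level B3LYP-D3(BJ)/def2-SVP and electronic energy are common to the four reaction energies; the same structures, those optimised in the gas phase, are used in both media.

For the reaction energy in the gas phase the calculation returns -53.8 kcal/mol for the methyl member and -49.1 kcal/mol for the 4-methoxyphenyl member; the difference comes to 4.7 kcal/mol, and the lower value belongs to the methyl member.

In a conductor-like polarizable continuum model of acetonitrile the methyl member shows a reaction energy of -49.5 kcal/mol, the 4-methoxyphenyl member one of -45.3 kcal/mol: the methyl member is lower in reaction energy by 4.2 kcal/mol.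

On paper, the 4-methoxyphenyl member's reaction forwards and the methyl member's backwards add up to an exchange, whose energy is the 4-methoxyphenyl member's reaction energy less the methyl member's.

The shifts from the gas phase to the conductor-like model of acetonitrile are +4.3 kcal/mol (the methyl member) and +3.8 kcal/mol (the 4-methoxyphenyl member); with its sign, the difference is +4.7 kcal/mol before and +4.2 kcal/mol after the change, 0.5 kcal/mol apart.

In this class, where 286 pairs of 353 reactions are counted, 0.7 kcal/mol is the median size of a difference's change, 3.9 kcal/mol that of a reaction energy's shift; in eight pairs out of ten the change is 1.4 kcal/mol or less; for the 195 pairs that can be ranked in the gas phase, the ranking in the conductor-like model of acetonitrile is the same in 161, reversed in none and too close to call in 34; this pair is part of that count.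

Given a further pair from this class, no correction is applied: the difference in the gas phase is taken over in the conductor-like model of acetonitrile, and eight times out of ten that misses by 1.4 kcal/mol or less; of the 195 ranked pairs the ranking survives in 161; single reaction energies are shifted at least twice as much, 3.9 kcal/mol against 0.7 kcal/mol in the median; the 1.4 kcal/mol reflects how the differences scatter, not how accurate the continuum model is.

The rule, applied to this pair, misses by 0.5 kcal/mol, within the 1.4 kcal/mol allowed; the ranking is the same both times: the methyl member lies lower in the gas phase and in the conductor-like model of acetonitrile.

How often such an estimate holds was counted on some computed cases of the class; for further cases it may hold less often.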